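`O=[CH:2][CH2:3][CH2:1][CH2:4][OH:5]`

Six atoms make up the ring in which the bonds change at the saddle point: H5, O5, C4, C1, C3 and C2. The starting molecule `O=[CH:2][CH2:3][CH2:1][CH2:4][OH:5]` carries an aldehyde group at one end of its chain and a hydroxyl group at the other. Three fragments leave: `[CH2:3]=[CH2:1]`, `O=[CH2:2]` and `[O:5]=[CH2:4]`.

What has to happen for that? Reading the drawn structures gives the list. O5-H5 breaks, and C2-H5 forms, so the hydroxyl hydrogen ends on the aldehyde carbon. C4-C1 breaks and C3-C2 breaks, which frees the two middle carbons. O5-C4 rises to a double bond, and C1-C3 rises to a double bond. All of this belongs to the same step.

Before any energy is quoted, a sceptic asks what kind of energy it is, where the geometries come from, and from which point the climb is counted. The convention is this: unless something else is named, an energy here is an electronic energy at B3LYP-D3(BJ)/def2-SVP in the gas phase, and a barrier is counted from the minimum at the reactant end of the path. The other levels are single points on the structures optimised there.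

How high is the barrier at the geometry's own level, and what does each of the other levels make of it? The calculation finds that, with the saddle point and the minima on both sides kept as optimised at B3LYP-D3(BJ)/def2-SVP, the barrier in electronic energy above the minimum at the reactant end of the path in the gas phase comes to 89.5 kcal/mol at B3LYP/def2-SVP, 97.3 kcal/mol at M06-2X/def2-TZVP and 89.1 kcal/mol at B3LYP-D3(BJ)/def2-SVP.

Is the fragmentation paid back at the product end of the path? For the geometry's own level the calculation gives a reaction energy of 46.6 kcal/mol in electronic energy between the minima at the two ends of the path at B3LYP-D3(BJ)/def2-SVP in the gas phase. Leaving out the dispersion term, it gives a reaction energy of 44.2 kcal/mol in electronic energy between the minima at the two ends of the path at B3LYP/def2-SVP//B3LYP-D3(BJ)/def2-SVP in the gas phase. With the other functional it gives a reaction energy of 49.7 kcal/mol in electronic energy between the minima at the two ends of the path at M06-2X/def2-TZVP//B3LYP-D3(BJ)/def2-SVP in the gas phase.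

How much of the barrier hangs on the dispersion term? The calculation finds that at B3LYP-D3(BJ)/def2-SVP, in electronic energy, the D3(BJ) dispersion term moves the barrier, counted from the minimum at the reactant end of the path, by 0.3 kcal/mol, which counts as about the same.

And what does the change of functional and basis set do to the barrier? According to the calculation, going from B3LYP-D3(BJ)/def2-SVP to M06-2X/def2-TZVP//B3LYP-D3(BJ)/def2-SVP, in electronic energy in the gas phase, raises the barrier, counted from the minimum at the reactant end of the path, by 8.1 kcal/mol.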